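The two reactants are the same molecule, `O=C=CBr`, a ketene whose terminal carbon carries one bromine and one hydrogen. With labels, one copy is `O=[C:3]=[CH:1]Br` and the other is `BrC=[C:4]=[O:2]`. In the one copy the reacting atoms are the terminal carbon C1, which bears the bromine, and the central carbon C3, which bears the carbonyl oxygen. In the other copy they are the central carbon C4 and its oxygen O2, while the bromine sits on the neighbouring carbon outside the reacting set. The product `O=[C:3]1[C@H:1](Br)/[C:4](=C\Br)[O:2]1` is a four-membered lactone with an exocyclic bromomethylene group. Two new bonds are needed, C1-C4 and C3-O2. The double bonds C1-C3 and C4-O2 each become ring single bonds as drawn.

From the structures alone, the forecaster reasoned that C1 would act as the nucleophilic end of its cumulene. It reasoned that C4 would be the electrophilic site, since C4 carries O2. The forecaster expected attack of C1 on C4 to come first, and it expected negative charge to gather on O2 and positive character on C3. Closure of O2 onto C3 should then complete the ring. The forecaster pictured a marked gap between the two events, so that the path would read as two stages around one saddle. It expected one bond to be made and the other still long at the saddle point, and it judged that the transition state would therefore be central. On the barrier, the forecaster argued that the bromines should help, but it thought that distorting both linear cumulenes would keep the climb costly.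

Two conventions are needed before the path is followed. On energies, barriers are counted from the complex of the two partners; unless something else is named they are given in electronic energy, in the gas phase, at B3LYP-D3(BJ)/def2-SVP. On bonding, by bond order is meant the Wiberg bond order in the IAO basis.

The place to look at is the top of the profile, and there the two forming contacts: 34% into the stretch of the path in which the bonds change, the electronic energy at B3LYP-D3(BJ)/def2-SVP in the gas phase stands at 20.6 kcal/mol above the complex of the two partners; C1-C4 is 1.91 Å long (bond order 0.47), C3-O2 is 2.32 Å long (0.12). As for the position of the saddle point, the transition state lies at 34% of the stretch of the path in which the bonds change. The climb comes out as a 20.6 kcal/mol barrier in electronic energy above the complex of the two partners at B3LYP-D3(BJ)/def2-SVP in the gas phase. A single-point energy on the same geometries gives a 21.3 kcal/mol barrier in electronic energy above the complex of the two partners at ωB97M-V/def2-TZVP//B3LYP-D3(BJ)/def2-SVP in the gas phase. As to the height, the blind forecast of 22.0 kcal/mol for the barrier in electronic energy above the complex of the two partners at B3LYP-D3(BJ)/def2-SVP in the gas phase came out 1.4 kcal/mol too high, which counts as a hit. The blind forecast that the transition state would be central does not hold: judged by how far the bond changes have come, the transition state is early.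

What remains to be looked at is the product end of the path, where the ring atoms can be inspected again: 97% into the stretch of the path in which the bonds change, the electronic energy at B3LYP-D3(BJ)/def2-SVP in the gas phase stands at 12.6 kcal/mol below the complex of the two partners; C1-C4 is 1.53 Å long (bond order 0.96), C3-O2 is 1.43 Å long (0.91). Between these two points lies the question of sequence. The calculation locates each bond's midpoint separately: C1-C4 reaches half of its change at 36% of the stretch of the path in which the bonds change, and C3-O2 reaches half of its change at 66% of that stretch. Turning to the sequence: the blind forecast that C1-C4 would change before C3-O2 along the path holds: along the path C3-O2 lags behind C1-C4. Concerning the form of the profile, the forecast that the path would run in two stages does not hold: the path has a single stage.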